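The forecaster had the two drawn reactants, the drawn product, the list of bonds that change, and the method and medium in which the answer was wanted. It had no energy, no distance and no optimised geometry of any kind.

What do the drawings show? To name the molecules, partner A is `C=C1[CH-:9][N+:3]1(C)C`, which bears N3 and C9, and partner B is `[H][H]`, which bears Ha and Hb. In partner A a ring of three atoms holds a nitrogen with a formal positive charge and two methyl groups, a carbon with a formal negative charge, and a third carbon that carries an exocyclic methylene group. In the product the ring is gone. C9-N3 breaks and Ha-Hb breaks, while C9-Ha forms and C9-Hb forms, so C9 ends as a methyl carbon next to the dimethylamino group of an open chain. The whole change is written `C=C1[CH-:9][N+:3]1(C)C.[H][H]>>C=C([CH3:9])[N:3](C)C`.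

How did the forecaster get from there to its guesses? The forecaster reasoned that stretching the ring bond would leave C9 as a carbene-like centre. It thought that the freed lone pair on nitrogen could then lean into the exocyclic double bond. Insertion of hydrogen at such a carbon should need only limited activation, and the forecaster pictured the hydrogen molecule coming in side-on. The forecaster judged the driving force to be large, since a charged small ring would give way to a neutral open enamine with two strong bonds from carbon to hydrogen. From that it expected a saddle point placed early. The bond between the two hydrogens should be lengthened only slightly there. The ring bond was expected to be stretched considerably, because in the forecaster's view its loosening would unmask the carbene character. The barrier should then be mostly the cost of opening the ring part of the way.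

Where does the ring bond stand? The optimised path starts with a C9-N3 distance of 1.55 Å at the reactant end of the path and reaches a C9-N3 distance of 2.00 Å at the transition state. On that distance, the forecast of 2.05 Å for C9-N3 is 0.05 Å longer than the calculated value and counts as a hit.

And the hydrogen molecule? It enters with an Ha-Hb distance of 0.77 Å at the reactant end of the path, and the saddle point has an Ha-Hb distance of 0.84 Å at the transition state. The forecast of 0.92 Å for Ha-Hb is 0.08 Å longer than the calculated value and counts as a hit.

How close are the two hydrogens to C9 at that point? In the computed geometry C9-Ha at the transition state, 1.47 Å, is shorter than C9-Hb, 1.98 Å. The product end of the path has a C9-Ha distance of 1.10 Å at the product end of the path and a C9-Hb distance of 1.10 Å. The structure is a true saddle point with a single imaginary frequency of 706i cm-1.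

How far has each bond come? A word on the measures is needed here: the bond orders are of Wiberg's kind, in the IAO basis and the charges are IAO charges, at B3LYP-D3(BJ)/def2-SVP. By these measures C9-N3 stands at 56% of its change in bond order at the transition state, and Ha-Hb stands at 33% of its change in bond order. For the two new bonds, C9-Ha stands at 32% of its change in bond order and C9-Hb stands at 25% of its change in bond order. Over the whole set, on average the four forming and breaking bonds stand at 37% of their change in bond order. As for the place of the saddle point on the path, the blind forecast that the transition state would be early holds: this is an early transition state.

In what sequence do the bonds move? Along the path the bonds change in one stage. Within it, along the path C9-N3 changes before Ha-Hb, and along the path C9-N3 changes before C9-Ha.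

How does charge move between the two molecules? At the saddle point partner B has given up 0.07 e of charge at the transition state. C9 carries a charge of -0.38 e on C9 at the reactant end of the path and a charge of -0.32 e on C9 at the transition state.

How high is the barrier? The convention comes before the value: barriers are counted from the separated molecules; unless something else is named they are given in electronic energy, in the gas phase, at M06-2X/def2-TZVP//B3LYP-D3(BJ)/def2-SVP. The climb depends on the functional, with a barrier of 11.7 kcal/mol in electronic energy above the separated molecules at B3LYP-D3(BJ)/def2-SVP in the gas phase. A second functional on the same geometries yields a barrier of 16.5 kcal/mol in electronic energy above the separated molecules at ωB97M-V/def2-TZVP//B3LYP-D3(BJ)/def2-SVP in the gas phase. The reference method of this text yields a barrier of 20.7 kcal/mol in electronic energy above the separated molecules at M06-2X/def2-TZVP//B3LYP-D3(BJ)/def2-SVP in the gas phase. Against that value, the blind forecast of 16.0 kcal/mol for the barrier in electronic energy above the separated molecules at M06-2X/def2-TZVP//B3LYP-D3(BJ)/def2-SVP in the gas phase lies 4.7 kcal/mol under the calculated value.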